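My notes quote several barriers for this one step, so which number is "the barrier"?

Two bonds have to form in `CS(=O)(=O)[N:2]=[N+:6]=[N-:4].O=C[CH:3]=[CH2:7]>>CS(=O)(=O)[N:2]1[N:6]=[N:4][C@H:3](C=O)[CH2:7]1`: N2-C7 and N4-C3. N2-N6 drops to a single bond, and C7-C3 drops to a single bond. N2, N6, N4, C3 and C7 then make a ring of five atoms, with the sulfonyl group on N2 and the aldehyde group on C3. As drawn, from left to right, this step is a 1,3-dipolar cycloaddition of an azide to an alkene.

Each number you have seen belongs to the same saddle point, so let us ask three plain questions. How high does that point lie? Which kind of energy is being quoted? From where is the count taken?

We need a convention before any energy: the level is ωB97M-V/def2-TZVP//B3LYP-D3(BJ)/def2-SVP in the gas phase, the energies are given in electronic energy and a barrier is counted from the separated molecules, unless something else is named. On that footing the calculation places the saddle point at a barrier of 16.6 kcal/mol in electronic energy above the separated molecules at ωB97M-V/def2-TZVP//B3LYP-D3(BJ)/def2-SVP in the gas phase.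

Now climb through the kinds of energy. With zero-point energy included, the step has a barrier of 18.2 kcal/mol in electronic energy with zero-point energy above the separated molecules at ωB97M-V/def2-TZVP//B3LYP-D3(BJ)/def2-SVP in the gas phase.

The enthalpy of activation is the heat content of the saddle point minus that of the starting molecules, with vibrational and thermal energy counted in. For enthalpy, the calculation has a barrier of 17.4 kcal/mol in enthalpy above the separated molecules at ωB97M-V/def2-TZVP//B3LYP-D3(BJ)/def2-SVP in the gas phase.

Free energy comes next, and the computed step shows a barrier of 31.8 kcal/mol in free energy (harmonic, 1 atm) above the separated molecules at ωB97M-V/def2-TZVP//B3LYP-D3(BJ)/def2-SVP in the gas phase. Treating the low modes differently gives a barrier of 31.7 kcal/mol in free energy (low modes after Grimme, 1 atm) above the separated molecules at ωB97M-V/def2-TZVP//B3LYP-D3(BJ)/def2-SVP in the gas phase. A change of standard state brings a barrier of 29.9 kcal/mol in free energy (harmonic, 1 M) above the separated molecules at ωB97M-V/def2-TZVP//B3LYP-D3(BJ)/def2-SVP in the gas phase. Both changes applied give a barrier of 29.8 kcal/mol in free energy (low modes after Grimme, 1 M) above the separated molecules at ωB97M-V/def2-TZVP//B3LYP-D3(BJ)/def2-SVP in the gas phase.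

So far, every count began at the separated molecules. The two partners also form a complex, and that minimum at the reactant end of the path is a starting point of its own. What do we find from there? The complex lies beneath a barrier of 20.6 kcal/mol in electronic energy above the complex of the two partners at ωB97M-V/def2-TZVP//B3LYP-D3(BJ)/def2-SVP in the gas phase. In free energy, the same complex has a barrier of 25.4 kcal/mol in free energy (harmonic, 1 M) above the complex of the two partners at ωB97M-V/def2-TZVP//B3LYP-D3(BJ)/def2-SVP in the gas phase.

How far apart do the two zeros lie?

Counted from the complex of the two partners the barrier in electronic energy at B3LYP-D3(BJ)/def2-SVP in the gas phase is 8.5 kcal/mol higher than counted from the separated molecules. The depth of the complex is no sharp number here: in a double-zeta basis close partners borrow each other's basis functions, and that lowers both the complex and the transition state by a few kcal/mol against the separated molecules.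

Where does the step lead? The path has a reaction energy that comes to -14.3 kcal/mol in electronic energy between the minima at the two ends of the path at B3LYP-D3(BJ)/def2-SVP in the gas phase. It also has a reaction energy that comes to -21.3 kcal/mol in electronic energy between the minima at the two ends of the path at ωB97M-V/def2-TZVP//B3LYP-D3(BJ)/def2-SVP in the gas phase.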